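`[H]/N=[CH:8]\[C:5](=C)[CH:2]=O`

Student: How much does the barrier of this fragmentation depend on the level at which it is evaluated?

Tutor: Look at the ring of atoms in which the bonds change. At the saddle point the reacting atoms C2, H8, C8 and C5 form a ring of four atoms. Now read the step from the structures. The reactant `[H]/N=[CH:8]\[C:5](=C)[CH:2]=O` carries on C5 an aldehyde carbon, C2, and an imine carbon, C8, and C8 holds the hydrogen H8. In the step, C8-H8 breaks and C2-H8 forms, which hands the hydrogen across to the aldehyde carbon. In the same step C5-C2 breaks, so that carbon leaves with its oxygen as `O=[CH2:2]`. What stays is the chain `C=[C:5]=[C:8]=N`, where C5-C8 rises to a double bond.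

The saddle point and the minima on both sides of it were optimised at B3LYP-D3(BJ)/def2-SVP in the gas phase; every other level is a single point on those geometries. Before any energy comes the convention: barriers are counted from the minimum at the reactant end of the path; unless something else is named they are given in electronic energy, in the gas phase, at B3LYP-D3(BJ)/def2-SVP.

Three things are open. What does the dispersion term do to the climb? What does each of the two other levels with their own basis set do to it? And how high is the barrier at each level?

Take the dispersion term to begin with: at B3LYP-D3(BJ)/def2-SVP, in electronic energy, the D3(BJ) dispersion term moves the barrier, counted from the minimum at the reactant end of the path, by 0.4 kcal/mol, which counts as about the same. Next comes the second level, where in electronic energy in the gas phase, the change from B3LYP-D3(BJ)/def2-SVP to M06-2X/def2-TZVP//B3LYP-D3(BJ)/def2-SVP raises the barrier, counted from the minimum at the reactant end of the path, by 4.7 kcal/mol. For the third, in electronic energy in the gas phase, the change from B3LYP-D3(BJ)/def2-SVP to ωB97M-V/def2-TZVP//B3LYP-D3(BJ)/def2-SVP raises the barrier, counted from the minimum at the reactant end of the path, by 5.7 kcal/mol.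

Now the barriers themselves, in the same order of levels: on the geometries optimised at B3LYP-D3(BJ)/def2-SVP, the saddle point's and those of the minima on both sides, the barrier in electronic energy above the minimum at the reactant end of the path in the gas phase comes to 81.4 kcal/mol at B3LYP-D3(BJ)/def2-SVP, 81.0 kcal/mol at B3LYP/def2-SVP, 86.1 kcal/mol at M06-2X/def2-TZVP and 87.2 kcal/mol at ωB97M-V/def2-TZVP.

The reaction energies get a paragraph of their own. The geometry's own level yields a 44.4 kcal/mol reaction energy in electronic energy between the minima at the two ends of the path at B3LYP-D3(BJ)/def2-SVP in the gas phase. With the dispersion term left out, the step has a 43.2 kcal/mol reaction energy in electronic energy between the minima at the two ends of the path at B3LYP/def2-SVP//B3LYP-D3(BJ)/def2-SVP in the gas phase. The second level assigns it a 43.3 kcal/mol reaction energy in electronic energy between the minima at the two ends of the path at M06-2X/def2-TZVP//B3LYP-D3(BJ)/def2-SVP in the gas phase. The third returns a 45.9 kcal/mol reaction energy in electronic energy between the minima at the two ends of the path at ωB97M-V/def2-TZVP//B3LYP-D3(BJ)/def2-SVP in the gas phase.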